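`c1csc([C:5]#[N+:8][O-:4])c1.N#C[C:2]#[C:9]C#N`

Start with the ring of five atoms in which the bonds change: C5, N8, O4, C9 and C2. The reaction as drawn is `c1csc([C:5]#[N+:8][O-:4])c1.N#C[C:2]#[C:9]C#N>>N#C[c:2]1[c:5](-c2cccs2)[n:8][o:4][c:9]1C#N`. As drawn, from left to right, this step is a 1,3-dipolar cycloaddition of a nitrile oxide to an alkyne. Partner A is `[O-:4][N+:8]#[C:5]c1cccs1`, which bears O4, C5 and N8, and partner B is `N#C[C:2]#[C:9]C#N`, which bears C2 and C9.

Now read the drawing the way you would read any pair of reagents. In partner A, C5 is joined to N8 by a triple bond, N8 carries a formal positive charge and O4 a formal negative one. C5 also holds a thiophene ring. In partner B, C2 and C9 share a triple bond, and each of these two carbons carries a cyano group. Two new bonds have to form, C5-C2 and O4-C9, and with them the ring closes. The thiophene ring stays on C5 in the product, and the cyano groups stay on C2 and C9.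

That leaves some plain questions. Does one new bond get ahead of the other, or do they move as a pair? How far along are they at the top of the climb? Which filled orbital pairs up with which empty one? What does it cost to bend each partner into shape? How high is the climb, and where does the step end?

Take the geometry of the saddle point. The optimised structure has lengths of 2.26 Å for C5-C2 and 2.15 Å for O4-C9 at the transition state. The finished ring has a C5-C2 distance of 1.45 Å at the product end of the path and an O4-C9 distance of 1.34 Å.

Distances only go so far, and the bond orders come next. Here, by bond order is meant the Wiberg bond order in the IAO basis, at B3LYP-D3(BJ)/def2-SVP. The saddle point carries a bond order of 0.24 for C5-C2 at the transition state and a bond order of 0.25 for O4-C9. The bonds already present in the partners stand at a bond order of 1.42 for N8-O4, a bond order of 2.06 for C5-N8 and a bond order of 2.27 for C2-C9. C5-C2 has covered 20% of the way to its product bond order, and O4-C9 has covered 21% of the way to its product bond order. O4-C9 and C5-C2 are about equally far along at the transition state. In the calculation, this is an early transition state, and the path runs in one stage.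

Now the orbitals of the two partners. The gap from the HOMO of partner B to the LUMO of partner A at B3LYP-D3(BJ)/def2-SVP, 7.4 eV, is larger than the gap from the HOMO of partner A to the LUMO of partner B at B3LYP-D3(BJ)/def2-SVP, 3.0 eV.

On to the energies, where energies are given in electronic energy at ωB97M-V/def2-TZVP//B3LYP-D3(BJ)/def2-SVP in the gas phase and a barrier is counted from the complex of the two partners, unless something else is named. Bending comes at a price for both partners. The electronic distortion energy of partner B at B3LYP-D3(BJ)/def2-SVP in the gas phase, 10.0 kcal/mol, is smaller than that of partner A, 15.9 kcal/mol. Once bent into shape, the two partners meet with an electronic interaction energy of -18.7 kcal/mol between the two distorted partners at the transition state at B3LYP-D3(BJ)/def2-SVP in the gas phase.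

The climb itself comes out as a 14.1 kcal/mol barrier in electronic energy above the complex of the two partners at ωB97M-V/def2-TZVP//B3LYP-D3(BJ)/def2-SVP in the gas phase. The step ends with a -78.8 kcal/mol reaction energy in electronic energy between the minima at the two ends of the path at ωB97M-V/def2-TZVP//B3LYP-D3(BJ)/def2-SVP in the gas phase.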